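`N[O:3][CH3:4].C[C:5](C)=[CH:2]N`

On one side of the step stands a methyl carbon, C4, bound to O3, and O3 also carries an amino group; on the other stands a carbon-carbon double bond between C5, which carries two methyl groups, and C2, which carries a hydrogen and an amino group: `N[O:3][CH3:4].C[C:5](C)=[CH:2]N>>C[C:5](C)([O:3]N)[C@H:2](N)[CH3:4]`. This step is classed by the bonds that change in it: a carbon-carbon bond forms, a carbon-oxygen bond forms, a carbon-oxygen bond breaks and a carbon-carbon double bond becomes a single bond; the other members are steps that start from two molecules, taken from a public data set and computed anew, that share this pattern. For the class it counts which bonds change and which of them share an atom, nothing else in the molecules; no member has more than 10 non-hydrogen atoms.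

What are the two molecules? One is methoxyamine, a chain of amino group, oxygen and methyl group. The other is an enamine, with its amino group directly on the alkene carbon C2.

Which bonds change? C4-O3 breaks and C4-C2 forms, which passes the methyl carbon from oxygen to the alkene carbon that bears the amino group. O3-C5 forms in the same step, and C5-C2 drops to a single bond.

Which atoms make up the ring at the saddle point? C4, O3, C5 and C2 form a ring of four atoms there.

What is new in the product? C2 now bears the methyl group C4 beside its hydrogen and amino group, and it is drawn as a stereocentre. C5 now bears O3, with the amino group on that oxygen, beside its two methyl groups.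

Barriers from the separated molecules, in electronic energy, in the gas phase, on geometries optimised at B3LYP-D3(BJ)/def2-SVP. This step's barrier reads 70.3 kcal/mol at B3LYP-D3(BJ)/def2-SVP and 79.3 kcal/mol at ωB97M-V/def2-TZVP, a move by +9.0 kcal/mol. Eight of ten of the 179 steps of its class computed alike show a move between +2.7 kcal/mol and +9.2 kcal/mol, with a median of +5.3 kcal/mol: this step lies inside that span. For a next step of this class computed alike, add the class's median to its barrier at B3LYP-D3(BJ)/def2-SVP and allow 3.9 kcal/mol either way for the barrier at ωB97M-V/def2-TZVP: in the class itself that held for eight of ten or more of the steps. Left as it stands, this step's 70.3 kcal/mol at B3LYP-D3(BJ)/def2-SVP lies 9.0 kcal/mol from its barrier at ωB97M-V/def2-TZVP; adding the median gives 75.6 kcal/mol and leaves 3.7 kcal/mol: within the allowance. This step belongs to the 179 steps counted.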